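`C[C:4]#[N+:2][N-:8][C:6](F)=[CH2:1]>>C[C:4]1=[N:2][N:8]=[C:6](F)[CH2:1]1`

`COC(=O)c1ccc([C:6](=[CH2:1])[N-:8][N+:2]#[C:4]C)cc1>>COC(=O)c1ccc([C:6]2=[N:8][N:2]=[C:4](C)[CH2:1]2)cc1`

One class holds both reactions shown: taken from left to right as drawn, either one is a 1,5-electrocyclisation of an N-vinyl nitrile imine.

The two structures differ at one position, C6: the fluoro member bears a fluorine atom there, and the 4-(methoxycarbonyl)phenyl member bears a benzene ring with a methyl ester on it. The left-hand side of each reaction is an open chain. A methyl group sits on C4, C4 is triply bonded to N2, N2 bears a formal positive charge and is joined to N8, N8 bears a formal negative charge and is joined to C6, and C6 is doubly bonded to the methylene end C1. The right-hand side is a five-membered ring of three carbon atoms and two nitrogen atoms, with no formal charges. One new bond, C4-C1, closes this ring, and no connection between two atoms is gone. In the same step N8-C6 rises to a double bond, C6-C1 drops to a single bond, and C4-N2 drops to a double bond. On both sides the changed group stands on C6, an atom whose own bonds change, and C6 is next to C1, one end of the new bond. In the 4-(methoxycarbonyl)phenyl member, C6 is bonded to one carbon of the benzene ring, and the ester group stands on the ring carbon opposite that one.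

Which member has the lower, that is the more negative, reaction energy is said only for differences above 1.0 kcal/mol; the reaction energies compared are electronic ones, from the single level B3LYP-D3(BJ)/def2-SVP; structures are not part of the comparison: reactants and products are the gas-phase ones in both media; a reaction energy is, for both members, the difference between the reactant and the product, each at its lowest located minimum, left-hand side subtracted from right-hand side.

In the gas phase the reaction energy of the fluoro member is -36.5 kcal/mol and that of the 4-(methoxycarbonyl)phenyl member -41.3 kcal/mol; the difference comes to 4.8 kcal/mol, and the lower value belongs to the 4-(methoxycarbonyl)phenyl member.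

The reaction energies in a conductor-like polarizable continuum model of acetonitrile are -40.1 kcal/mol (the fluoro member) and -44.2 kcal/mol (the 4-(methoxycarbonyl)phenyl member), so that the 4-(methoxycarbonyl)phenyl member lies 4.1 kcal/mol lower.

On paper, the 4-(methoxycarbonyl)phenyl member's reaction forwards and the fluoro member's backwards add up to an exchange, whose energy is the 4-(methoxycarbonyl)phenyl member's reaction energy less the fluoro member's.

Putting the conductor-like model of acetonitrile in place of the gas phase shifts the fluoro member's reaction energy by -3.6 kcal/mol and the 4-(methoxycarbonyl)phenyl member's by -2.9 kcal/mol; the difference was -4.8 kcal/mol and becomes -4.1 kcal/mol: a change of 0.7 kcal/mol.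

From 59 reactions of this class 86 pairs were formed and counted: 0.5 kcal/mol is the median size of a difference's change, 3.5 kcal/mol that of a reaction energy's shift; in eight pairs out of ten the change is 1.0 kcal/mol or less; ranking is possible in the gas phase for 54 pairs: in the conductor-like model of acetonitrile the ranking comes out the same in 44, opposite in none, too close to call in 10; this pair was itself counted.

For one more pair from the class, estimate the difference in the conductor-like model of acetonitrile by the one in the gas phase; eight times out of ten the two lie within 1.0 kcal/mol; of the 54 ranked pairs the ranking survives in 44; the 0.5 kcal/mol of a difference compares with 3.5 kcal/mol for a reaction energy on its own: at least double; whether the continuum model is right in itself, these counts do not say.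

Carried over unchanged, this pair's difference would be off by 0.7 kcal/mol, within the 1.0 kcal/mol allowed; the 4-(methoxycarbonyl)phenyl member stays the lower member, in the gas phase and in the conductor-like model of acetonitrile.

How often such an estimate holds was counted on some computed cases of the class; for further cases it may hold less often.

With the geometries unchanged, a better level, ωB97M-V/def2-TZVP, gives gas-phase reaction energies of -48.0 kcal/mol for the fluoro member and -51.7 kcal/mol for the 4-(methoxycarbonyl)phenyl member.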